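`Br/[CH:5]=[CH:7]/[CH:1]=[CH2:9].CN(C)C(=O)[CH:8]=[CH2:4]`

Notes to self on what a quoted barrier stands for, using one cycloaddition as the case. Start with the bonds. C9-C8 forms and C5-C4 forms; those are the two new bonds. Inside the diene, C9-C1 drops to a single bond and C7-C5 drops to a single bond, while C1-C7 rises to a double bond. In the other partner, C8-C4 drops to a single bond.

The diene is `Br/[CH:5]=[CH:7]/[CH:1]=[CH2:9]`, with bromine on C5 and a plain methylene end at C9. The alkene partner is `CN(C)C(=O)[CH:8]=[CH2:4]`, with the dimethylamide group on C8 and a methylene end at C4. The product is `CN(C)C(=O)[C@H:8]1[CH2:9][CH:1]=[CH:7][C@@H:5](Br)[CH2:4]1`, a six-membered carbocycle that carries bromine on C5 and the dimethylamide group on C8. At the transition state the reacting atoms form a ring of six atoms; the arrangement is endo and the diene is s-cis.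

Questions I want answered. How high is the saddle point above the two separated molecules? Does that height stay put when the same geometries are re-evaluated at other levels? Does a continuum solvent shift it?

Convention for these notes: unless something else is named, an energy here is an electronic energy at ωB97M-V/def2-TZVP on geometries from B3LYP-D3(BJ)/def2-SVP in the gas phase, and a barrier is counted from the separated molecules. For this step the calculation finds a barrier of 16.9 kcal/mol in electronic energy above the separated molecules at ωB97M-V/def2-TZVP//B3LYP-D3(BJ)/def2-SVP in the gas phase.

Now the same saddle point, same geometries, other levels. Side by side: on the geometries optimised at B3LYP-D3(BJ)/def2-SVP, the saddle point's and those of the minima on both sides, the barrier in electronic energy above the separated molecules in the gas phase comes to 10.4 kcal/mol at B3LYP-D3(BJ)/def2-SVP, 10.3 kcal/mol at B3LYP-D3(BJ)/6-31G(d), 14.4 kcal/mol at B3LYP-D3(BJ)/def2-TZVP and 16.9 kcal/mol at ωB97M-V/def2-TZVP. So one saddle point carries four numbers, and each needs its tag whenever I quote it.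

Next, each shift against the level that made the geometries. For the Pople-type basis, set against B3LYP-D3(BJ)/def2-SVP, B3LYP-D3(BJ)/6-31G(d)//B3LYP-D3(BJ)/def2-SVP moves the barrier, counted from the separated molecules, by 0.2 kcal/mol, which counts as about the same, both in electronic energy in the gas phase. For the triple-zeta basis, set against B3LYP-D3(BJ)/def2-SVP, B3LYP-D3(BJ)/def2-TZVP//B3LYP-D3(BJ)/def2-SVP raises the barrier, counted from the separated molecules, by 4.0 kcal/mol, both in electronic energy in the gas phase.

Solvent comes at the end, two solvents with two continuum models each. For acetonitrile, going from the gas phase to a conductor-like polarizable continuum model of acetonitrile at B3LYP-D3(BJ)/def2-SVP, in electronic energy, moves the barrier, counted from the separated molecules, by 0.6 kcal/mol, which counts as about the same. With the other model, going from the gas phase to the SMD (solvation model based on density) continuum model of acetonitrile at B3LYP-D3(BJ)/def2-SVP, in electronic energy, moves the barrier, counted from the separated molecules, by 0.2 kcal/mol, which counts as about the same. Turning to toluene, going from the gas phase to a conductor-like polarizable continuum model of toluene at B3LYP-D3(BJ)/def2-SVP, in electronic energy, moves the barrier, counted from the separated molecules, by 0.4 kcal/mol, which counts as about the same. And finally, going from the gas phase to the SMD (solvation model based on density) continuum model of toluene at B3LYP-D3(BJ)/def2-SVP, in electronic energy, moves the barrier, counted from the separated molecules, by 0.6 kcal/mol, which counts as about the same.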